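`C1N[C@H]1[CH2:4][OH:9]`

What does it take to form H9-H4 and to break C4-H4 and O9-H9 in `C1N[C@H]1[CH2:4][OH:9]>>[H][H].C1N[C@H]1[CH:4]=[O:9]`, and where does the barrier of that step stand among its like?

The bonds that change in this step: a hydrogen-hydrogen bond forms, a carbon-hydrogen bond breaks, a hydrogen-oxygen bond breaks and a carbon-oxygen single bond becomes a double bond; the members of its class, steps that start from one molecule, drawn from two public data sets and recomputed here, share this pattern. The sorting looks at the changing bonds and at which of them share an atom, at nothing beyond in the molecule; the members hold up to 9 non-hydrogen atoms.

The reactant is a primary alcohol: a hydroxymethyl group on one carbon of a saturated three-membered ring, whose other two members are a methylene carbon and a nitrogen bearing one hydrogen. The ring carbon that carries the side chain is a stereocentre and bears one hydrogen. C4 is the carbon of the side chain: it bears H4, a second hydrogen, the ring carbon and O9. O9 bears C4 and H9 and nothing else. The two hydrogens that leave sit on neighbouring atoms, H4 on carbon and H9 on oxygen, and the step starts from the alcohol alone. At the saddle point the reacting atoms form a ring of four atoms: C4, H4, H9 and O9. The products are two molecules. One is molecular hydrogen, held by the new H9-H4 bond. The other is an aldehyde: O9-C4 rises to a double bond, O9 bears no hydrogen, and C4 is now the aldehyde carbon, with one hydrogen.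

Geometries from B3LYP-D3(BJ)/def2-SVP; on them electronic energies in the gas phase, barriers from the minimum at the reactant end of the path. -1.7 kcal/mol: by so much this step's barrier moves from M06-2X/def2-TZVP, 92.6 kcal/mol, to ωB97M-V/def2-TZVP, 90.9 kcal/mol. Over 106 steps of the class, computed alike, that change has a median of -1.8 kcal/mol; its middle eight tenths run from -2.7 kcal/mol to -1.4 kcal/mol: this step lies inside that span. For a next step of this class computed alike: add the class's median to the barrier at M06-2X/def2-TZVP and allow for 0.9 kcal/mol: in eight of ten or more of these steps the sum lay that near the barrier at ωB97M-V/def2-TZVP. If nothing is added, this step's barrier at M06-2X/def2-TZVP is 1.7 kcal/mol off the one at ωB97M-V/def2-TZVP; the class's median added gives a sum of 90.8 kcal/mol, 0.1 kcal/mol away: within the allowance. The 106 steps counted include this step.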